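Bonds to make and break, labels as in `C[N+:4](C)([CH2:6][CH3:2])[CH-:3][c:5]1c(F)c(F)c(F)c(F)c1F>>[CH2:2]=[CH2:6].C[N:4](C)[CH2:3][c:5]1c(F)c(F)c(F)c(F)c1F`: H2-C3 forms, while H2-C2 and C6-N4 break.

The step drawn here, read from left to right, is an alpha',beta elimination of a free ammonium ylide over five centres, the ylide carbon taking the beta hydrogen, giving an alkene and a tertiary amine.

The left side is one molecule, `[CH3:2][CH2:6][N+:4](C)(C)[CH-:3][c:5]1c(F)c(F)c(F)c(F)c1F`. N4 carries the formal plus charge and has four carbon substituents: two methyl groups, C6 of an ethyl group, and C3. The formal minus charge sits on C3, right next to N4, and C3 has just one hydrogen plus its bond to C5. Note for later: the ethyl group is the one to watch, with C6 as its methylene end on N4 and C2 as its methyl end, and H2 is one of the three hydrogens on C2. C5 belongs to a six-membered benzene ring, and each of the other five ring carbons bears a fluorine, which makes this a pentafluorophenyl group.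

The right side is two molecules, both without formal charges. Ethene, `[CH2:2]=[CH2:6]`, is made up of C2 and C6, each with two hydrogens, and C2-C6 rises to a double bond. The other product, `C[N:4](C)[CH2:3][c:5]1c(F)c(F)c(F)c(F)c1F`, is the tertiary amine: N4 is neutral here and has three carbon substituents, namely two methyl groups and C3. C3 is also neutral, a methylene carbon between N4 and C5, and its two hydrogens are H2 and the one it had on the left.

One set of geometries, optimised at B3LYP-D3(BJ)/def2-SVP, serves both levels; reaction energies are differences between the separate, relaxed molecules of the two sides; all energies are electronic energies in the gas phase.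

This step's reaction energy is -21.7 kcal/mol at B3LYP-D3(BJ)/def2-SVP and -25.3 kcal/mol at B3LYP-D3(BJ)/def2-TZVP, a shift of -3.6 kcal/mol.

Over 35 counted steps of this class, the shift has its median at -2.2 kcal/mol; -3.3 kcal/mol to -1.0 kcal/mol holds eight of ten; this step is among those counted and lies under that span.

For a further step of this class, the estimate of the reaction energy at B3LYP-D3(BJ)/def2-TZVP is the value at B3LYP-D3(BJ)/def2-SVP less 2.2 kcal/mol, with a margin of 1.2 kcal/mol, that span's farthest reach from its median; it is the shift's spread that the margin measures: how near either level comes to the true value is another matter; 1.2 kcal/mol of margin on a median of 2.2 kcal/mol is more than half: what carries to a further step is the direction of the shift more than its size.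

This step by the rule: -21.7 kcal/mol less 2.2 kcal/mol comes to -23.9 kcal/mol; at B3LYP-D3(BJ)/def2-TZVP the calculation gives -25.3 kcal/mol, 1.4 kcal/mol away, outside the margin; without the median shift the two values lie 3.6 kcal/mol apart.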